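Take the step as drawn, `C[C:9](C)=[N+:1]=[N-:2].CC[C:8]#[C:5]C>>CC[C:8]1=[C:5](C)[C:9](C)(C)[N:1]=[N:2]1`, and look at what sits on the reacting atoms. C9 carries two methyl groups and is joined to N1, with N2 at the end of the chain. The alkyne has two different ends: C5 carries a methyl group and C8 an ethyl group. As drawn, from left to right, this step is a 1,3-dipolar cycloaddition of a diazo compound to an alkyne. What must happen? C9-C5 forms and N2-C8 forms, and the product has a ring of five atoms.

How high is the barrier to this? And when you quote "the barrier", what exactly are you quoting? One saddle point can carry several numbers, all of them correct. Let us fix the ground rule: what follows is electronic energy at ωB97M-V/def2-TZVP on geometries from B3LYP-D3(BJ)/def2-SVP in the gas phase, with each barrier counted from the separated molecules, wherever nothing else is named. On that footing the step faces a barrier of 15.6 kcal/mol at ωB97M-V/def2-TZVP//B3LYP-D3(BJ)/def2-SVP in the gas phase, in electronic energy, above the separated molecules.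

Now go through the kinds of energy. Bring in zero-point energy and you have a barrier of 16.7 kcal/mol at ωB97M-V/def2-TZVP//B3LYP-D3(BJ)/def2-SVP in the gas phase, in electronic energy with zero-point energy, above the separated molecules. What about enthalpy? The calculation has a barrier of 16.0 kcal/mol at ωB97M-V/def2-TZVP//B3LYP-D3(BJ)/def2-SVP in the gas phase, in enthalpy, above the separated molecules. The next kind, free energy, comes out as a barrier of 29.8 kcal/mol at ωB97M-V/def2-TZVP//B3LYP-D3(BJ)/def2-SVP in the gas phase, in free energy (harmonic, 1 atm), above the separated molecules.

What do you do with the soft vibrations? The treatment of low modes after Grimme gives each vibration an entropy between that of a harmonic oscillator and that of a free rotor, the softer the vibration the closer to the rotor, while zero-point energy and enthalpy stay harmonic. With that treatment you read a barrier of 29.9 kcal/mol at ωB97M-V/def2-TZVP//B3LYP-D3(BJ)/def2-SVP in the gas phase, in free energy (low modes after Grimme, 1 atm), above the separated molecules. Switch the standard state and you read a barrier of 27.9 kcal/mol at ωB97M-V/def2-TZVP//B3LYP-D3(BJ)/def2-SVP in the gas phase, in free energy (harmonic, 1 M), above the separated molecules. Apply both changes and the figure is a barrier of 28.0 kcal/mol at ωB97M-V/def2-TZVP//B3LYP-D3(BJ)/def2-SVP in the gas phase, in free energy (low modes after Grimme, 1 M), above the separated molecules.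

From where do you count? Until now the zero has been the separated molecules, yet the two partners also form a complex. Counting from it, you find a barrier of 19.0 kcal/mol at ωB97M-V/def2-TZVP//B3LYP-D3(BJ)/def2-SVP in the gas phase, in electronic energy, above the complex of the two partners. The same count for the free energy comes to a barrier of 23.6 kcal/mol at ωB97M-V/def2-TZVP//B3LYP-D3(BJ)/def2-SVP in the gas phase, in free energy (harmonic, 1 atm), above the complex of the two partners. How far apart do the two zeros lie? Counted from the complex of the two partners the barrier in electronic energy at B3LYP-D3(BJ)/def2-SVP in the gas phase is 4.7 kcal/mol higher than counted from the separated molecules. Keep basis-set superposition in mind: with a double-zeta basis, partners that sit close use each other's basis functions, so the complex and the saddle point both come out a few kcal/mol too low relative to the separated molecules.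

Where does the step lead? The path ends in a -54.5 kcal/mol reaction energy at ωB97M-V/def2-TZVP//B3LYP-D3(BJ)/def2-SVP in the gas phase, in electronic energy, between the minima at the two ends of the path. The calculation also gives a -48.8 kcal/mol reaction energy at B3LYP-D3(BJ)/def2-SVP in the gas phase, in electronic energy, between the minima at the two ends of the path.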